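`N[C@H:1]([C:15]#[N:10])[CH2:13][CH2:7]O` is the starting structure of the first reaction, and `C[c:12]1[cH:4][n:2][cH:8][n:3]1O` is that of the second reaction. The starting structure of the first reaction is an open chain of four carbons with no ring anywhere in it. C1 bears an amino group, one hydrogen and the cyano group, whose carbon C15 is triply bonded to the nitrogen N10. C13 is a methylene group that links C1 to C7. C7 is a further methylene group at the end of the chain; it carries the hydroxyl group, and H7 is one of its two hydrogens. C1 is drawn as a defined stereocentre, the one such centre in the molecule. The starting structure of the second reaction is a ring of five atoms, three carbons and two nitrogens. Going round from C12, which bears the methyl group, the ring runs through C4, N2, C8 and N3, and N3 is joined back to C12. C4 and C8 each bear one hydrogen, N3 bears a hydroxyl group, and N2 has no substituent. C8 stands between the two nitrogens, and C4 stands between C12 and N2. Each of the two molecules holds four carbons, two nitrogens and one oxygen; counted off the drawings, the open chain carries eight hydrogens and the ring six.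

The first reaction ends at `N[CH:1]=[C:15]=[N:10][C@@H:7](O)[CH3:13]`, which holds the same atoms joined in another way. Two bonds form and two break. C7-N10 forms, and the cyano nitrogen now sits on the carbon that bears the hydroxyl group. C13-H7 forms, and C7-H7 breaks: H7 passes from C7 to C13. C1-C13 breaks, and the old carbon chain is cut between the amino-bearing carbon and the methylene group. C1-C15 rises to a double bond. C15-N10, a triple bond in the reactant, stands as a double bond in the product. What is there at the end is a new chain that runs from the amino group through C1, C15 and N10 to C7, with two adjacent double bonds meeting at C15. The nitrogen N10, a chain end in the reactant, now stands inside the chain. C13, a methylene group at the start, is a methyl group on C7. C7 keeps its hydroxyl group and its remaining hydrogen, and it is the defined stereocentre of the product; C1 keeps its amino group and its hydrogen and is a stereocentre no longer. At the transition state the reacting atoms C1, C15, N10, C7, H7 and C13 form a ring of six atoms.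

The second reaction ends at `C/[C:12]([CH:4]1[N:2]=[CH:8]1)=[N:3]\O`. One bond forms and one breaks. C8-C4 forms between the two carbons that flank N2, and N3-C8 breaks. The ring of five atoms is gone; a ring of three atoms, C4, N2 and C8, stands in its place. Inside that ring, C8-N2 is a double bond and C4-N2 is a single bond, as in the reactant's Kekulé form. Outside it, C12 is now a substituent on C4: C12-C4 drops to a single bond, and N3-C12 rises to a double bond. C12 keeps its methyl group, N3 keeps its hydroxyl group, and C4 and C8 keep their hydrogens. The new features are the three-membered ring and, on a side chain, a carbon-nitrogen double bond with the hydroxyl group on its nitrogen.

Read side by side, the drawings differ in several respects. The first reaction has no ring at either end, while the second turns one ring into another. The first reaction moves a hydrogen from one carbon to another; in the second reaction every hydrogen stays on the atom that bears it at the start. The first reaction forms and breaks two bonds each, the second one bond each. The two are alike in some features as well: each keeps its hydroxyl group on the atom that carries it at the start, and each product holds at least one carbon-nitrogen double bond. In the first reaction a nitrogen gains a bond to carbon, and in the second reaction a nitrogen gives one up. Reading the two sets of changing bonds against each other, one or more of the bonds that form or break in the first reaction end at a hydrogen atom, in the second reaction none does; both start from one molecule and end as one; the two are paired because their electronic barriers lie within 5.0 kcal/mol, their heavy atoms within three, they share no molecule and are not of one class.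

All barriers here stand at ωB97M-V/def2-TZVP on geometries from B3LYP-D3(BJ)/def2-SVP in the gas phase; each barrier is counted from the minimum at the reactant end of the path. Temperature 298.15 K; zero-point and thermal terms from a frequency calculation at B3LYP-D3(BJ)/def2-SVP. The barrier of the first reaction, kind by kind, in kcal/mol: 99.5 (electronic energy), 94.0 (with zero-point energy), 94.2 (enthalpy), 94.3 (free energy, harmonic, 1 atm), 94.0 (free energy, low modes after Grimme, 1 M). From electronic energy to free energy, the second reaction's barrier in kcal/mol reads 97.1 (electronic energy), 93.3 (zero-point energy added), 93.6 (enthalpy), 93.0 (free energy, harmonic, 1 atm), 93.0 (free energy, low modes after Grimme, 1 M).

Each arrow in the two drawings runs from a single structure to a single structure. Moving the standard state from 1 atm to 1 M leaves both free-energy barriers as they are: in each reaction one species goes in and one saddle point comes out. Apart from the standard state, the last step moves the first reaction's barrier by -0.3 and the second's by 0.0 kcal/mol: the low modes' treatment after Grimme.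

The first reaction's barrier is the higher by 2.4 kcal/mol in electronic energy; in free energy (low modes after Grimme, 1 M) no more than 1.0 kcal/mol lies between the two. Zero-point energy changes the first reaction's barrier less the second's by -1.7, the step to enthalpy by -0.1, the step to free energy by +0.7 and the last step by -0.3 kcal/mol: -1.4 kcal/mol in all, from +2.4 kcal/mol in electronic energy to +1.0 kcal/mol in free energy (low modes after Grimme, 1 M); a plus raises the first reaction's barrier against the second's. Of the four steps zero-point energy moves the gap most; that step leads in 74 of every 100 pairs of this kind (a hydrogen at the changing bonds in one reaction alone; both from one molecule to one) drawn as this one is, computed alike, in which one step leads at all; the parts of zero-point energy and of the step to free energy have opposite signs. Zero-point energy shifts the first reaction's barrier by -5.5 and the second reaction's by -3.8 kcal/mol; 1.7 kcal/mol lies between the two steps, and the lower one is the first reaction's.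

Back in the open-chain starting structure, C7-H7 sits at the hydroxyl end of the carbon chain, opposite the cyano group. Above 2,500 cm-1 the first reaction has eight modes in the reactant and seven at the saddle point, the second six and six; in both the first count equals the number of bonds to hydrogen atoms; in the first reaction one bond to hydrogen breaks, C7-H7, and one such mode is missing at the saddle point; in the second reaction none breaks and none is missing. Taking the bonds to hydrogen drawn in each molecule apart from everything else, the modes above 2,500 cm-1 move the first reaction's barrier by -3.6 and the second's by -0.1 kcal/mol: the first reaction's part is the lower by 3.5 kcal/mol; all other modes together move the first's by -1.9 and the second's by -3.7 kcal/mol. In the present pair the first reaction moves a hydrogen from one carbon to another: as in 79 of 100 pairs of this kind, the reaction with a hydrogen among the atoms whose bonds form or break has the lower zero-point step; this share is counted over all pairs of the kind, and asks only which zero-point step is the lower. The modes above 2,500 cm-1 are the stretches of the bonds to hydrogen; in the first reaction the hydrogen whose bond breaks has no such stretch at the saddle point, and that stretch's zero-point energy comes off the barrier; the modes above 2,500 cm-1 put 3.5 kcal/mol between the two zero-point steps, and all other modes together take back 1.8 kcal/mol of it.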